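How high is the barrier of the step `CC(=O)c1cccc([C:8]#[N+:9][S-:2])c1.CO[CH:5]=[CH2:1]>>CO[C@H:5]1[S:2][N:9]=[C:8](c2cccc(C(C)=O)c2)[CH2:1]1`, and how does the number move with the kind of energy, the level of theory and the medium?

C8 carries an aryl ring with an acetyl group in the meta position, and it is triply bonded to N9, which bears S2. C5 carries the methoxy group, and C1 is the methylene end of the double bond C1-C5. Two bonds form, C8-C1 and S2-C5, and C1-C5 drops to a single bond. The product is a five-membered ring. As drawn, from left to right, this step is a 1,3-dipolar cycloaddition of a nitrile sulfide to an alkene.

The forecaster reasoned that the two partners were both electron-rich. It judged their match to be only moderate, so it expected a barrier typical of nitrile sulfide additions to modestly activated alkenes. The forecaster reasoned that two pi bonds would be traded for two sigma bonds. It expected the dipole to lose its cumulated character and the product to gain a carbon-nitrogen double bond conjugated with the aryl ring. It guessed that the weak carbon-sulfur sigma bond would still leave the reaction energy negative.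

For the numbers, barriers are counted from the separated molecules; unless something else is named they are given in electronic energy, in the gas phase, at ωB97M-V/def2-TZVP//B3LYP-D3(BJ)/def2-SVP. The calculation finds an 8.7 kcal/mol barrier in electronic energy above the separated molecules at ωB97M-V/def2-TZVP//B3LYP-D3(BJ)/def2-SVP in the gas phase. On the height of this saddle point, the blind forecast of 15.0 kcal/mol for the barrier in electronic energy above the separated molecules at ωB97M-V/def2-TZVP//B3LYP-D3(BJ)/def2-SVP in the gas phase lies 6.3 kcal/mol over the calculated value.

Zero-point energy is the vibrational energy that a molecule keeps even at absolute zero. With this term the saddle point stands at a 9.2 kcal/mol barrier in electronic energy with zero-point energy above the separated molecules at ωB97M-V/def2-TZVP//B3LYP-D3(BJ)/def2-SVP in the gas phase. Enthalpy comes next, with a 9.0 kcal/mol barrier in enthalpy above the separated molecules at ωB97M-V/def2-TZVP//B3LYP-D3(BJ)/def2-SVP in the gas phase. The step to free energy brings a 21.2 kcal/mol barrier in free energy (harmonic, 1 atm) above the separated molecules at ωB97M-V/def2-TZVP//B3LYP-D3(BJ)/def2-SVP in the gas phase. Treating the low modes separately brings a 22.1 kcal/mol barrier in free energy (low modes after Grimme, 1 atm) above the separated molecules at ωB97M-V/def2-TZVP//B3LYP-D3(BJ)/def2-SVP in the gas phase. A change of standard state then brings a 19.3 kcal/mol barrier in free energy (harmonic, 1 M) above the separated molecules at ωB97M-V/def2-TZVP//B3LYP-D3(BJ)/def2-SVP in the gas phase, and a 20.2 kcal/mol barrier in free energy (low modes after Grimme, 1 M) above the separated molecules at ωB97M-V/def2-TZVP//B3LYP-D3(BJ)/def2-SVP in the gas phase.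

Other functionals on the same geometries come next. On the geometries optimised at B3LYP-D3(BJ)/def2-SVP, the saddle point's and those of the minima on both sides, the barrier in electronic energy above the separated molecules in the gas phase comes to 3.3 kcal/mol at B3LYP-D3(BJ)/def2-SVP, 5.1 kcal/mol at PBE0-D3(BJ)/def2-TZVP, 9.7 kcal/mol at ωB97X-D/def2-TZVP and 8.7 kcal/mol at ωB97M-V/def2-TZVP. Set against B3LYP-D3(BJ)/def2-SVP, PBE0-D3(BJ)/def2-TZVP//B3LYP-D3(BJ)/def2-SVP raises the barrier, counted from the separated molecules, by 1.9 kcal/mol, both in electronic energy in the gas phase. Set against B3LYP-D3(BJ)/def2-SVP, ωB97X-D/def2-TZVP//B3LYP-D3(BJ)/def2-SVP raises the barrier, counted from the separated molecules, by 6.5 kcal/mol, both in electronic energy in the gas phase.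

Solvent enters last. For acetonitrile, going from the gas phase to a conductor-like polarizable continuum model of acetonitrile at B3LYP-D3(BJ)/def2-SVP, in electronic energy, raises the barrier, counted from the separated molecules, by 1.9 kcal/mol, and going from the gas phase to the SMD (solvation model based on density) continuum model of acetonitrile at B3LYP-D3(BJ)/def2-SVP, in electronic energy, raises the barrier, counted from the separated molecules, by 2.2 kcal/mol. For toluene, going from the gas phase to a conductor-like polarizable continuum model of toluene at B3LYP-D3(BJ)/def2-SVP, in electronic energy, moves the barrier, counted from the separated molecules, by 1.0 kcal/mol, which counts as about the same, and going from the gas phase to the SMD (solvation model based on density) continuum model of toluene at B3LYP-D3(BJ)/def2-SVP, in electronic energy, raises the barrier, counted from the separated molecules, by 1.6 kcal/mol.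

The step ends with a reaction energy in electronic energy between the minima at the two ends of the path at B3LYP-D3(BJ)/def2-SVP in the gas phase that comes to -35.7 kcal/mol. The calculation reports a reaction energy in electronic energy between the minima at the two ends of the path at ωB97M-V/def2-TZVP//B3LYP-D3(BJ)/def2-SVP in the gas phase that comes to -45.7 kcal/mol. Beside them stands a reaction energy in electronic energy between the separate, relaxed molecules of the two sides at ωB97M-V/def2-TZVP//B3LYP-D3(BJ)/def2-SVP in the gas phase that comes to -51.8 kcal/mol. The blind forecast of -42.0 kcal/mol for the reaction energy in electronic energy between the separate, relaxed molecules of the two sides at ωB97M-V/def2-TZVP//B3LYP-D3(BJ)/def2-SVP in the gas phase lies 9.8 kcal/mol over the calculated value.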